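Question: for the step `[C@@]123[C@]4(O)c5c(ccc(c5C[C@@H]4[C@@H](OC1=O)C[C@H]2C)C)[C:1]([O:3][CH2:9][CH:6]=[CH2:5])=[CH:7]3>>[CH2:9]=[CH:6][CH2:5][C@H:7]1[C:1](c2c3c(C[C@H]4[C@]3(O)[C@@]31[C@@H](C[C@@H]4OC3=O)C)c(cc2)C)=[O:3]`, which bonds change, what does the transition state look like, and what is the barrier?

In the reactant, O3 links C1 to an allyl group. C9 is the methylene carbon bonded to O3, C6 is the inner carbon, and C5 is the terminal methylene carbon, joined to C6 by a double bond. C1 carries O3 and a carbon of the aromatic ring, and it is double-bonded to C7. C7 bears one hydrogen and is bonded to a quaternary ring carbon, which also holds the carbonyl carbon of the lactone and the carbon with the hydroxyl group.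

Comparing the two drawn structures, C5-C7 forms and C9-O3 breaks. C1-C7 falls to a single bond and O3-C1 becomes double. C5-C6 becomes single and C6-C9 turns into a double bond. In the product, C1 is a ketone carbon bonded to the aromatic ring, and C7 carries the allyl group through C5.

In kind, the step is a Claisen rearrangement of an allyl enol ether.

How long are the bonds that form and break at the saddle point? The reference values are C9-O3 at 1.44 Å at the path's start and C5-C7 at 1.55 Å at the path's product end. The saddle point shows lengths of 2.19 Å for C5-C7 and 1.88 Å for C9-O3 at the saddle.

The Wiberg bond orders were computed with GFN2-xTB. What bond orders go with those lengths? The calculation returns C5-C7 with a bond order of 0.36 in the transition state and C9-O3 with a bond order of 0.45. On the enol side it has C1-C7 with a bond order of 1.39 and O3-C1 with a bond order of 1.37. On the allyl side it has C6-C9 with a bond order of 1.38 and C5-C6 with a bond order of 1.52.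

What is the barrier, and where does the step finish?

A neural network potential named OrbMol v2 produced both energies and geometries.

The scale is gas-phase electronic energy, from the minimum at the start of the path, save where noted.

The calculation gives this step a 32.4 kcal/mol barrier. For the balance of the step, it gives a reaction energy of -14.5 kcal/mol from the first minimum to the last. The path started from a single starting conformer. The potential approximates ωB97M-V in def2-TZVPD. A fit to DFT on steps of this kind lowered the energy of the saddle point by three tenths of a kcal/mol.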